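The diazo compound `COC(=O)[C:8](C(C)=O)=[N+:3]=[N-:9]` carries two carbonyl groups on one carbon: C8 bears a methyl ester group and an acetyl group, and it is joined to the central nitrogen N3, which in turn is joined to the terminal nitrogen N9. As drawn, N3 holds the formal positive charge and N9 the formal negative one. The partner `C/[CH:5]=[CH:6]\C=O` has a carbon-carbon double bond between C5 and C6: C5 bears a methyl group, and C6 bears a formyl group. Each end of that double bond has one substituent and one hydrogen. The two molecules are joined in the step `COC(=O)[C:8](C(C)=O)=[N+:3]=[N-:9].C/[CH:5]=[CH:6]\C=O>>COC(=O)[C@:8]1(C(C)=O)[N:3]=[N:9][C@@H:6](C=O)[C@H:5]1C`.

The step drawn here, read from left to right, is a 1,3-dipolar cycloaddition of a diazo compound to an alkene.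

The drawn product holds a ring of five atoms, and that ring contains a nitrogen-nitrogen double bond. C8 keeps the ester and the acetyl group, C5 keeps the methyl group and C6 keeps the formyl group, and three stereocentres appear, at C8, C5 and C6. Two bonds form, C8-C5 and N9-C6. C8-N3 drops to a single bond, and C5-C6 drops to a single bond. N3-N9 is drawn double on both sides of the arrow.

The drawing gives the two ends of the step and leaves open what lies between them. Throughout this discussion, unless the sentence names something else, read every energy as electronic energy at B3LYP-D3(BJ)/def2-SVP in the gas phase and every barrier as measured from the complex of the two partners. The bond orders are of Wiberg's kind, in the IAO basis.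

The atom pairs to watch are C8 with C5 and N9 with C6, and in the calculation at 26% of the stretch of the path in which the bonds change, the electronic energy at B3LYP-D3(BJ)/def2-SVP in the gas phase is 20.2 kcal/mol above the complex of the two partners, with C8-C5 at 2.32 Å (bond order 0.21), N9-C6 at 2.40 Å (0.14). Where does the transition state lie? The transition state comes at 44% of the stretch of the path in which the bonds change. How high does it stand? The climb comes out as a barrier of 23.8 kcal/mol in electronic energy above the complex of the two partners at B3LYP-D3(BJ)/def2-SVP in the gas phase. Beside it stands a barrier of 26.0 kcal/mol in electronic energy above the complex of the two partners at ωB97M-V/def2-TZVP//B3LYP-D3(BJ)/def2-SVP in the gas phase. Is this transition state early or late? Early or late is judged here by the bond orders: on average the two forming bonds have come 41% of their way at the transition state (early under 40%, late over 60%), which makes it central; the place on the way, in per cent of the stretch, is a second measure. The path has a single stage.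

How do C8-C5 and N9-C6 stand beyond the saddle point? Computed along the path, at 76% of the stretch of the path in which the bonds change, the electronic energy at B3LYP-D3(BJ)/def2-SVP in the gas phase is 11.9 kcal/mol above the complex of the two partners, with C8-C5 at 1.68 Å (bond order 0.85), N9-C6 at 1.93 Å (0.66). At 76% of that stretch the path is not yet at its end: the energy there lies 15.9 kcal/mol above the minimum at the product end of the path. The calculation gives a -4.0 kcal/mol reaction energy in electronic energy between the minima at the two ends of the path at B3LYP-D3(BJ)/def2-SVP in the gas phase. This step's reaction energy is better taken from ωB97M-V/def2-TZVP, which on the same geometries gives -13.1 kcal/mol.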